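`C[C:4]#[N+:7][O-:5].C/[CH:6]=[N:8]/C>>C[C:4]1=[N:7][O:5][C@@H:6](C)[N:8]1C`

`[CH:4]#[N+:7][O-:5].C/[CH:6]=[N:8]/C>>C[C@@H:6]1[O:5][N:7]=[CH:4][N:8]1C`

Each of the two reactions drawn here, read from left to right, is a 1,3-dipolar cycloaddition of a nitrile oxide to an imine.

The single change between the two structures is the group on C4: the methyl member carries a methyl group there, the hydrogen member a hydrogen atom. In both members the nitrile oxide is the chain C4, N7, O5, with a triple bond C4-N7, a positive formal charge on N7 and a negative one on O5. The imine is the same molecule in both: C6 is double-bonded to N8, C6 bears a methyl group and a hydrogen atom, and N8 bears a methyl group. Two bonds form, C4-N8 and O5-C6, and none breaks as drawn. N8-C6 drops to a single bond, and C4-N7 stands as a double bond in the product. The changed group sits directly on a reacting atom, C4, which gains the new bond to N8. Each product is a neutral five-membered ring of C4, N7, O5, C6 and N8, with methyl groups on C6 and N8.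

Two barriers that lie 1.0 kcal/mol or less apart count as too close to call; both media use one set of geometries, optimised in the gas phase; the barriers are given in electronic energy, all of them at B3LYP-D3(BJ)/def2-SVP; the zero of both barriers is the separated molecules. The methyl member comes to a barrier of 8.0 kcal/mol in the gas phase, the hydrogen member to one of 9.1 kcal/mol, a gap of 1.1 kcal/mol with the methyl member as the lower. The methyl member's barrier stands at 9.9 kcal/mol and the hydrogen member's at 10.6 kcal/mol in a conductor-like polarizable continuum model of acetonitrile, a gap of 0.7 kcal/mol: too close to call. The change from the gas phase to the conductor-like model of acetonitrile moves the methyl member's barrier by +1.9 kcal/mol and the hydrogen member's by +1.5 kcal/mol; the gap, the hydrogen member's barrier less the methyl member's, goes from +1.1 kcal/mol to +0.7 kcal/mol: a move of 0.4 kcal/mol. Across 67 counted pairs of 59 reactions in this class, barriers move by 2.5 kcal/mol in the median, gaps by 0.4 kcal/mol, each taken without its sign; in eight of ten pairs the gap moves by 1.6 kcal/mol at most; among the 56 pairs with a called gap in the gas phase the order is the same in the conductor-like model of acetonitrile for 51, the other way round for none and too close to call for 5; the count takes in this pair too. For a further pair of this class, the gap in the gas phase carries over to the conductor-like model of acetonitrile as it is, within 1.6 kcal/mol in eight cases of ten; a single barrier is another matter: its median move, 2.5 kcal/mol, is at least twice the gap's, 0.4 kcal/mol; how true the continuum model is lies outside these numbers. For this pair the gap's move is 0.4 kcal/mol: within the 1.6 kcal/mol that covers eight cases of ten; the methyl member has the lower barrier in the gas phase; in the conductor-like model of acetonitrile the two are too close to call.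

How often such an estimate holds was counted on some computed cases of the class; for further cases it may hold less often.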